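`C[N:4]=[N+:2]=[N-:8].C[C:7]([N+](=O)[O-])=[CH2:1]>>C[N:4]1[N:2]=[N:8][C@:7](C)([N+](=O)[O-])[CH2:1]1`

`CC(C)[N:4]=[N+:2]=[N-:8].C[C:7]([N+](=O)[O-])=[CH2:1]>>CC(C)[N:4]1[N:2]=[N:8][C@@:7](C)([N+](=O)[O-])[CH2:1]1`

Taken from left to right as drawn, the one reaction is a 1,3-dipolar cycloaddition of an azide to an alkene and so is the other.

The single change between the two structures is the group on N4: a methyl group in the methyl member, an isopropyl group in the isopropyl member. On the left-hand side of each reaction stand two molecules. One is an azide, a chain of three nitrogens in which N4 carries the varied group, N2 stands in the middle with a positive formal charge, and N8 stands at the other end with a negative one. The other is an alkene with the double bond C1-C7: C1 is a methylene end, and C7 carries a methyl group and a nitro group. On the right-hand side stands one molecule, with a five-membered ring of N4, N2, N8, C7 and C1. In both members two bonds form, N4-C1 and N8-C7, and no pair of bonded atoms comes apart. N4-N2 drops to a single bond, and C1-C7 drops to a single bond. The formal charges on N2 and N8 are gone on the right-hand side. The varied group sits directly on N4, an atom whose bonds change: at the end of the azide chain on the left, and on a ring nitrogen on the right.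

A difference of 1.0 kcal/mol or less is too close to call; above that, the lower reaction energy is the more negative or less positive one; at neither level is a structure relaxed again: reactants and products stand as optimised at B3LYP-D3(BJ)/def2-SVP; the reaction energies compared are electronic ones, for the gas phase; either member's reaction energy is a difference between the separate, relaxed molecules of the two sides: right-hand side less left-hand side.

The methyl member has a reaction energy of -22.1 kcal/mol at B3LYP/def2-SVP, the isopropyl member one of -20.4 kcal/mol: a difference of 1.7 kcal/mol, and the methyl member lies lower.

At B3LYP-D3(BJ)/def2-SVP the reaction energy of the methyl member is -28.2 kcal/mol and that of the isopropyl member -27.7 kcal/mol: a difference of 0.5 kcal/mol, too close to call.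

Subtracting the methyl member's reaction energy from the isopropyl member's gives the energy of a formal exchange: the isopropyl member's reaction forwards, the methyl member's backwards.

The methyl member's reaction energy shifts by -6.1 kcal/mol between B3LYP/def2-SVP and B3LYP-D3(BJ)/def2-SVP; the isopropyl member's shifts by -7.3 kcal/mol; that takes the difference from +1.7 kcal/mol to +0.5 kcal/mol: a change of 1.2 kcal/mol.

For 490 pairs from 505 reactions of the class, a pair's difference changes by a median of 0.7 kcal/mol, against 7.2 kcal/mol for a reaction energy alone, both as sizes; in eight pairs out of ten the change is 1.2 kcal/mol or less; a lower member is named at B3LYP/def2-SVP in 353 pairs; at B3LYP-D3(BJ)/def2-SVP that member stays lower in 310, gives way in none, and the call is too close in 43; this pair was itself counted.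

For a pair of the class that was not counted, take the difference as it stands at B3LYP/def2-SVP and use that value at B3LYP-D3(BJ)/def2-SVP: eight pairs out of ten stay within 1.2 kcal/mol; the lower member stays the lower in 310 of 353 pairs that can be ranked; the 0.7 kcal/mol of a difference compares with 7.2 kcal/mol for a reaction energy on its own: at least double; what is measured is the change of level, not the error of either level.

The rule, applied to this pair, misses by 1.2 kcal/mol, within the 1.2 kcal/mol allowed; and a ranking is possible at B3LYP/def2-SVP (the methyl member lower) but not at B3LYP-D3(BJ)/def2-SVP.

How often such an estimate holds was counted on some computed cases of the class; for further cases it may hold less often.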